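Look at the two molecules before you think about any energy. The azide `N#Cc1cccc([N:1]=[N+:8]=[N-:7])c1` carries a chain of three nitrogens on an aromatic ring. N1 is bonded to that ring, N8 stands in the middle of the chain, and N7 is the terminal nitrogen. A cyano group sits on the ring, meta to N1. The alkyne `FC(F)C[C:9]#[CH:5]` has two different ends. C5 carries a hydrogen, and C9 carries a methylene group that leads on to a carbon with two fluorines, the whole chain being a difluoroethyl group.

What has to happen here? On each path two bonds form, and each end of the azide chain takes one alkyne carbon. In the product, the three nitrogens and the two alkyne carbons make up one five-membered ring. How many ways are there to do this? Two, and you can see the fork by pairing the atoms.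

One pairing is `N#Cc1cccc([N:1]=[N+:8]=[N-:7])c1.FC(F)C[C:9]#[CH:5]>>N#Cc1cccc(-[n:1]2[n:8][n:7][c:9](CC(F)F)[cH:5]2)c1`. Here N1-C5 forms and N7-C9 forms: this is the substituted carbon at terminal nitrogen path. Its product `N#Cc1cccc(-[n:1]2[cH:5][c:9](CC(F)F)[n:7][n:8]2)c1` has the hydrogen-bearing ring carbon on N1, and the difluoroethyl group stands one ring atom away from that carbon.

The other pairing is `N#Cc1cccc([N:1]=[N+:8]=[N-:7])c1.FC(F)C[C:9]#[CH:5]>>N#Cc1cccc(-[n:1]2[n:8][n:7][cH:5][c:9]2CC(F)F)c1`. Now N1-C9 forms and N7-C5 forms: this is the substituted carbon at substituted nitrogen path. In its product `N#Cc1cccc(-n2nncc2CC(F)F)c1` the difluoroethyl group and the aromatic ring stand on neighbouring ring atoms.

Which pairing would you bet on from the drawings alone? The forecaster reasoned that N1-C9 would set the aryl ring right beside the difluoroethyl chain. It reasoned that N1-C5 would put only a hydrogen next to the aryl ring. The forecaster argued that the cyano group would make the azide electron-poor. It reasoned that the empty orbital of the azide would matter more and would be largest on N7. It reasoned, probably mistakenly, that the chain on C9 would give that carbon the larger coefficient in the filled orbital of the alkyne; an alkyl chain usually puts the larger coefficient on the far carbon, here C5. From that premise, the forecaster judged that pairing N7 with C9 would give the better overlap. The forecaster expected that the substituted carbon at terminal nitrogen path would have the lower barrier.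

What follows is electronic energy at ωB97M-V/def2-TZVP on geometries from B3LYP-D3(BJ)/def2-SVP in the gas phase, with each barrier counted from the separated molecules, wherever nothing else is named. The blind forecast that the substituted carbon at terminal nitrogen path would have the lower barrier does not hold: the barrier in electronic energy above the separated molecules at ωB97M-V/def2-TZVP//B3LYP-D3(BJ)/def2-SVP in the gas phase on the substituted carbon at substituted nitrogen path, 20.1 kcal/mol, and that on the substituted carbon at terminal nitrogen path, 20.0 kcal/mol, are about the same.

So what is the gap between the two paths? The barrier in electronic energy above the separated molecules at ωB97M-V/def2-TZVP//B3LYP-D3(BJ)/def2-SVP in the gas phase of the substituted carbon at terminal nitrogen path and that of the substituted carbon at substituted nitrogen path lie 0.1 kcal/mol apart, which counts as about the same. The substituted carbon at terminal nitrogen path and the substituted carbon at substituted nitrogen path lie too close to name a winner.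

Now go inside the two saddle points. How far has each one come on its way from the separated molecules? By bond order is meant the Wiberg bond order in the IAO basis, by charge the IAO charge, at B3LYP-D3(BJ)/def2-SVP. The transition state is early in both paths. Put a figure on that for the two forming bonds of each path: the mean share of their change in bond order that the two forming bonds have made at the transition state of the substituted carbon at substituted nitrogen path, 23%, and that at the transition state of the substituted carbon at terminal nitrogen path, 22%, are about the same.

Do the two forming bonds keep pace within a path? At the transition state of the substituted carbon at terminal nitrogen path, N7-C9 and N1-C5 are about equally far along. Now set the two saddle points side by side on this question: the synchronicity at the transition state of the substituted carbon at terminal nitrogen path, 0.97, is larger than that at the transition state of the substituted carbon at substituted nitrogen path, 0.88.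

What do the four reacting atoms carry? Begin with the ends of the azide chain on the terminal nitrogen path, where the saddle point shows a charge of -0.17 e on N1 at the transition state of the substituted carbon at terminal nitrogen path and a charge of -0.15 e on N7. Its alkyne carbons carry a charge of -0.17 e on C5 and a charge of -0.03 e on C9. The rival saddle point shows a charge of -0.19 e on N1 at the transition state of the substituted carbon at substituted nitrogen path and a charge of -0.13 e on N7. Its alkyne carbons carry a charge of -0.01 e on C9 and a charge of -0.21 e on C5.

And what of the far end of each path, the two ring products you drew at the start? The reaction energy in electronic energy between the separate, relaxed molecules of the two sides at ωB97M-V/def2-TZVP//B3LYP-D3(BJ)/def2-SVP in the gas phase on the substituted carbon at substituted nitrogen path, -70.3 kcal/mol, is higher than that on the substituted carbon at terminal nitrogen path, -72.7 kcal/mol.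

One more pair of barriers remains for you to read beside the pair you have already seen. The barrier in electronic energy above the separated molecules at B3LYP-D3(BJ)/def2-SVP in the gas phase on the substituted carbon at substituted nitrogen path, 13.4 kcal/mol, and that on the substituted carbon at terminal nitrogen path, 13.8 kcal/mol, are about the same.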